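Student: How does `CCC(C)NC` get rid of its ethyl group as ethane in a single step, and what does that cost?

Start with what the drawing shows. The labelled reaction is `C[CH2:1][CH:6](C)[NH:8][CH3:5]>>C[CH-:6][NH+:8]=[CH2:5].C[CH3:1]`. C6 is the carbon in the middle of the amine: it carries a methyl group, the nitrogen N8 and the methylene carbon C1, which belongs to the ethyl group. N8 carries its own hydrogen and the methyl carbon C5, and H5 is one of the hydrogens on C5. To get to the products, C6-C1 breaks, C5-H5 breaks and C1-H5 forms, so the ethyl group leaves with H5 as `C[CH3:1]`. What remains is `[CH2:5]=[NH+:8][CH-:6]C`, drawn with a negative formal charge on C6, a positive one on N8 and a double bond from N8 to C5. The reacting atoms H5, C5, N8, C6 and C1 close a ring of five at the transition state.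

Now to what one would expect from the structures alone. A forecaster reasoned that a ring of five centres should be an awkward arrangement for moving a hydrogen. It reasoned that an alkyl carbon-carbon bond must be given up and that the charged nitrogen fragment would be costly in the gas phase, so it expected a barrier close to what cutting that bond outright would cost. On the sequence, the forecaster reasoned that the electron pair of C6-C1 would stay on C6. The forecaster argued that C1 should therefore become cation-like before it could accept H5 with its bonding pair, so it expected C6-C1 to change before C1-H5. The forecaster thought that the transition state should be late, since it pictured the products well above the amine. It expected no intermediate, only one stage over one saddle point.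

Before we walk the path, two conventions. For the energies, the level is B3LYP-D3(BJ)/def2-SVP in the gas phase and the energies are given in electronic energy, unless something else is named; a barrier is counted from the minimum at the reactant end of the path. For the bonds, charges are IAO charges and bond orders are Wiberg bond orders in the IAO basis.

Look at the three labelled bonds where their change starts: at 2% of the stretch of the path in which the bonds change the electronic energy at B3LYP-D3(BJ)/def2-SVP in the gas phase is 33.4 kcal/mol above the minimum at the reactant end of the path, with C1-H5 at 2.30 Å (bond order 0.01), C6-C1 at 2.02 Å (0.84), C5-H5 at 1.10 Å (0.94).

The next thing to ask is where the top of the path lies. The calculation gives a 74.4 kcal/mol barrier in electronic energy above the minimum at the reactant end of the path at B3LYP-D3(BJ)/def2-SVP in the gas phase. On the same geometries it gives an 83.0 kcal/mol barrier in electronic energy above the minimum at the reactant end of the path at ωB97M-V/def2-TZVP//B3LYP-D3(BJ)/def2-SVP in the gas phase. On the height of the barrier: the blind forecast of 78.0 kcal/mol for the barrier in electronic energy above the minimum at the reactant end of the path at B3LYP-D3(BJ)/def2-SVP in the gas phase came out 3.6 kcal/mol too high.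

Where on the path is that top? As the calculation has it, the transition state lies at 66% of the stretch of the path in which the bonds change. On its position: the blind forecast that the transition state would be late does not hold: judged by how far the bond changes have come, the transition state is central.

What about the sequence of the bond changes? According to the calculation, C6-C1 is half changed at 58% of the stretch of the path in which the bonds change, and C1-H5 is half changed at 67% of that stretch. On the sequence: the blind forecast that C6-C1 would change before C1-H5 along the path has the numbers leaning in its favour: they put C6-C1 ahead, though not by enough on every measure for a firm call.

Does the path pause anywhere between amine and fragments? On its shape: the forecast that the path would run in one stage holds: the path runs in one stage.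

Finally, look at the same three bonds at the product end of the stretch, with H5 now beside C1: at 100% of the stretch of the path in which the bonds change the electronic energy at B3LYP-D3(BJ)/def2-SVP in the gas phase is 51.8 kcal/mol above the minimum at the reactant end of the path, with C1-H5 at 1.10 Å (bond order 0.90), C6-C1 at 2.80 Å (0.03), C5-H5 at 1.93 Å (0.07).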